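`[CH2:5]=[O+:6][O-:8].FC(F)C(C[OH:9])C(F)F`

Where is H9 at the moment O9 attaches to C5? The drawing alone cannot say, so begin with what it does show: `[CH2:5]=[O+:6][O-:8].FC(F)C(C[OH:9])C(F)F>>FC(F)C(C[O:9][CH2:5][O:6][OH:8])C(F)F`.

As drawn, from left to right, this step is an addition of the O-H bond of a single water or alcohol molecule across a carbonyl oxide, computed in the gas phase.

Partner A is `[CH2:5]=[O+:6][O-:8]`, which bears C5, O6 and O8, and partner B is `[OH:9]CC(C(F)F)C(F)F`, which bears H9 and O9. In partner A, C5 is double-bonded to the positively charged O6, and O6 carries the negatively charged O8. In partner B, O9 stands on a methylene group, and the neighbouring carbon bears two difluoromethyl groups. Two bonds have to form, C5-O9 and O8-H9, and one has to break, O9-H9. As drawn, C5-O6 drops to a single bond.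

What has to be known next? Do these changes fall into separate stages, or does one passage cover them? The path has a single stage.

That leaves the saddle point itself, and the question of H9. The optimised structure has C5-O9 at 2.06 Å and O8-H9 at 1.46 Å and O9-H9 at 1.07 Å at the transition state. Those distances need a yardstick, and the ends of the path supply it: an O9-H9 distance of 0.99 Å at the reactant end of the path, an O8-H9 distance of 0.97 Å at the product end of the path and a C5-O9 distance of 1.40 Å.

Distances are one measure of progress, and the other needs a definition: by bond order is meant the Wiberg bond order in the IAO basis, by charge the IAO charge, at B3LYP-D3(BJ)/def2-SVP. How far has each bond come? C5-O9 has covered 31% of the way to its product bond order at the transition state. On the hydrogen's two sides, O8-H9 has covered 20% of the way to its product bond order, and O9-H9 has covered 19% of the way to its product bond order. Are those two bonds coupled, then? At the transition state, O8-H9 and O9-H9 are about equally far along, and along the path O8-H9 and O9-H9 change together. And the position of the saddle point as a whole? On average the three forming and breaking bonds stand at 23% of their change in bond order at the transition state, and this is an early transition state.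

Energies come next, and one convention covers them: unless the sentence names something else, read every energy as electronic energy at ωB97M-V/def2-TZVP on geometries from B3LYP-D3(BJ)/def2-SVP in the gas phase and every barrier as measured from the complex of the two partners.

Which partner gives electrons? The orbitals offer one test: the gap from the HOMO of partner B to the LUMO of partner A at B3LYP-D3(BJ)/def2-SVP, 5.1 eV, is smaller than the gap from the HOMO of partner A to the LUMO of partner B at B3LYP-D3(BJ)/def2-SVP, 7.9 eV. The charges offer a second. O9 carries a charge of -0.57 e on O9 at the reactant end of the path, then a charge of -0.48 e on O9 at the transition state. O8 carries a charge of -0.41 e on O8 at the reactant end of the path, then a charge of -0.46 e on O8 at the transition state.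

What does it cost to bend each partner into shape? In the calculation, the electronic distortion energy of partner A at B3LYP-D3(BJ)/def2-SVP in the gas phase, 11.5 kcal/mol, and that of partner B, 11.0 kcal/mol, are about the same. Opposite those costs stands an electronic interaction energy of -30.8 kcal/mol between the two distorted partners at the transition state at B3LYP-D3(BJ)/def2-SVP in the gas phase.

How high, then, is the step? The calculation puts it at a barrier of 3.7 kcal/mol in electronic energy above the complex of the two partners at ωB97M-V/def2-TZVP//B3LYP-D3(BJ)/def2-SVP in the gas phase.

And where does it end? The path closes with a reaction energy that comes to -41.6 kcal/mol in electronic energy between the minima at the two ends of the path at ωB97M-V/def2-TZVP//B3LYP-D3(BJ)/def2-SVP in the gas phase.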